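`COC(=O)O[C:6]1=[C:5](C)[CH2:3]S[CH2:7]1>>COC(=O)O[c:6]1[c:5](C)[cH:3]s[cH:7]1.[H][H]`

`CCC[C:6]1=[C:5](C)[CH2:3]S[CH2:7]1>>CCC[c:6]1[c:5](C)[cH:3]s[cH:7]1.[H][H]`

Taken from left to right as drawn, each of the two reactions is a loss of dihydrogen from a five-membered ring (a 1,4-elimination across the ring).

Both the methoxycarbonyloxy member and the propyl member have one molecule on the left-hand side: a dihydrothiophene ring of sulfur and the carbons C7, C3, C5 and C6, in which sulfur joins the methylene carbons C7 and C3 and a methyl group stands on C5. On the right-hand side of each stand two molecules, a thiophene ring and dihydrogen. The bond H3-H7 forms between a hydrogen from C3 and a hydrogen from C7, while H3-C3 and C7-H7 break. With two double bonds drawn in the thiophene ring, C3-C5 and C6-C7 rise to double bonds and C5-C6 drops to a single bond. The one group that is changed stands on C6: the methoxycarbonyloxy member has there a methoxycarbonyloxy group, joined to C6 through oxygen, and the propyl member a propyl group, joined to C6 through carbon. On the left-hand side this group sits on C6, an atom whose ring bonds change, next to C7, which bears H7, and separated by C5 from C3, which bears H3. On the right-hand side it sits on C6 again, next to C7.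

Structures are not part of the comparison: reactants and products are the gas-phase ones in both media; right-hand side less left-hand side, taken between the separate, relaxed molecules of the two sides: that is either member's reaction energy; lower means more negative or less positive, and a lower member is named only where the two differ by more than 1.0 kcal/mol; neither the kind of energy nor the level changes: each number is an electronic reaction energy at B3LYP-D3(BJ)/def2-SVP.

The methoxycarbonyloxy member has a reaction energy of 17.3 kcal/mol in the gas phase, the propyl member one of 16.4 kcal/mol: a difference of 0.9 kcal/mol, too close to call.

In a conductor-like polarizable continuum model of toluene the methoxycarbonyloxy member shows a reaction energy of 18.0 kcal/mol, the propyl member one of 16.6 kcal/mol; the propyl member's reaction energy is the lower of the two, by 1.4 kcal/mol.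

The propyl member's reaction energy less the methoxycarbonyloxy member's equals the energy of an exchange on paper, in which the propyl member's reaction runs forwards and the methoxycarbonyloxy member's backwards.

Between the gas phase and the conductor-like model of toluene the shifts in reaction energy are +0.7 kcal/mol for the methoxycarbonyloxy member, +0.2 kcal/mol for the propyl member: the difference goes from -0.9 kcal/mol to -1.4 kcal/mol, a change of 0.5 kcal/mol.

For this class the count runs over 247 pairs, which draw on 215 reactions: the median sizes are 0.6 kcal/mol for the shift of a reaction energy and 0.1 kcal/mol for the change of a difference; in eight pairs out of ten the change stays at 0.2 kcal/mol or less; 97 pairs can be ranked in the gas phase, and in the conductor-like model of toluene the ranking is unchanged in 94, reversed in none and lost, as too close, in 3; this pair is one of the pairs counted for the class.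

For one more pair from the class, the difference in the gas phase serves as the estimate in the conductor-like model of toluene, to within 0.2 kcal/mol eight times out of ten; the ranking is kept in 94 of 97 ranked pairs; a difference changes by 0.1 kcal/mol in the median, a reaction energy on its own shifts by 0.6 kcal/mol: at least twice as much; agreement between the two settings is counted; the accuracy of the continuum model is a separate matter.

This pair's own difference changes by 0.5 kcal/mol between the two settings, outside the rule's 0.2 kcal/mol; in the gas phase no lower member can be named, while in the conductor-like model of toluene the propyl member lies lower.

How often such an estimate holds was counted on some computed cases of the class; for further cases it may hold less often.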